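Notes to self: one sulfur compound, one alkyne, two ways to join them. Both paths start from the same pair, `C[C:2](C)=[S+:7][O-:9]` and `[CH:8]#[C:6]c1ccc(Cl)cc1`. In the sulfur compound C2 carries two methyl groups and is double-bonded to S7; S7 carries a formal plus charge, and O9, bonded to S7, carries a formal minus charge. In the alkyne C6 carries the chlorophenyl group, C8 carries the hydrogen, and C6-C8 is drawn as a triple bond. Both paths use the same chain of three atoms, C2, S7 and O9, and both use its two ends, C2 and O9. Each end takes one alkyne carbon, and a ring of five atoms closes: C2, S7, O9 and the two alkyne carbons. In both drawn products C2-S7 drops to a single bond, C6-C8 is drawn as a double bond, and C2 keeps its two methyl groups.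

The fork is a question of which alkyne carbon goes to which end. One way is `C[C:2](C)=[S+:7][O-:9].Clc1ccc([C:6]#[CH:8])cc1>>C[C:2]1(C)[S:7][O:9][C:6](c2ccc(Cl)cc2)=[CH:8]1`. Here C2-C8 forms and O9-C6 forms, and the ring drawn in `CC1(C)C=C(c2ccc(Cl)cc2)OS1` has the chlorophenyl group on the carbon bonded to oxygen: this is the substituted carbon at oxygen path. The other way is `C[C:2](C)=[S+:7][O-:9].Clc1ccc([C:6]#[CH:8])cc1>>C[C:2]1(C)[S:7][O:9][CH:8]=[C:6]1c1ccc(Cl)cc1`. Here C2-C6 forms and O9-C8 forms, and the ring drawn in `C[C:2]1(C)[S:7][O:9][CH:8]=[C:6]1c1ccc(Cl)cc1` has the chlorophenyl group on the carbon bonded to C2, with the hydrogen-bearing carbon on oxygen: this is the substituted carbon at carbon path.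

What is open? Where on its path does each transition state lie? How high is each barrier above the separated pair? Does the pair of barriers separate the two paths at all? And at the transition states, how do the forming bonds and the charges compare?

Each path is one step, and in each the reacting atoms form a ring of five atoms at the transition state. Bond progress and charges need a convention: the bond orders are of Wiberg's kind, in the IAO basis and the charges are IAO charges, at B3LYP-D3(BJ)/def2-SVP. On position, the transition state is early in both paths.

Now the heights. The setting, unless another is named: electronic energy, ωB97M-V/def2-TZVP//B3LYP-D3(BJ)/def2-SVP, the gas phase, with a barrier measured from the separated molecules. Side by side, the barrier in electronic energy above the separated molecules at ωB97M-V/def2-TZVP//B3LYP-D3(BJ)/def2-SVP in the gas phase on the substituted carbon at carbon path, 23.7 kcal/mol, and that on the substituted carbon at oxygen path, 23.5 kcal/mol, are about the same. Put as a gap, the barrier in electronic energy above the separated molecules at ωB97M-V/def2-TZVP//B3LYP-D3(BJ)/def2-SVP in the gas phase of the substituted carbon at oxygen path and that of the substituted carbon at carbon path lie 0.2 kcal/mol apart, which counts as about the same. On the question of the two paths, the substituted carbon at oxygen path and the substituted carbon at carbon path lie too close to name a winner.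

The products are two different rings, and their energies are a separate question from the barriers. For the whole step, the reaction energy in electronic energy between the separate, relaxed molecules of the two sides at ωB97M-V/def2-TZVP//B3LYP-D3(BJ)/def2-SVP in the gas phase on the substituted carbon at carbon path, -45.2 kcal/mol, is higher than that on the substituted carbon at oxygen path, -48.7 kcal/mol.

Then the transition states themselves, one question at a time. The two paths are about the same in the mean share of their change in bond order that the two forming bonds have made and the charge on C2, all at the transition state. What differs? Do the two forming bonds keep pace with each other on each path? The synchronicity at the transition state of the substituted carbon at oxygen path, 0.62, is smaller than that at the transition state of the substituted carbon at carbon path, 0.77. For the substituted carbon at oxygen path, the bonds to compare are C2-C8 and O9-C6. Which has come further? At the transition state of the substituted carbon at oxygen path, O9-C6 is less advanced than C2-C8.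

Next the oxygen. O9 is the atom drawn with the formal minus charge in `C[C:2](C)=[S+:7][O-:9]`, and in both product rings it is bonded to S7 and to an alkyne carbon. What charge does it hold at the transition state? The charge on O9 at the transition state of the substituted carbon at carbon path, -0.65 e, is more positive than that at the transition state of the substituted carbon at oxygen path, -0.76 e.

Then the alkyne carbons, which swap partners between the two paths. The calculation has C8 with a charge of -0.24 e at the transition state of the substituted carbon at oxygen path and C6 with a charge of 0.03 e. For the other path it has C6 with a charge of -0.11 e at the transition state of the substituted carbon at carbon path and C8 with a charge of -0.09 e.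

Another pair of barriers to keep for later: the barrier in electronic energy above the separated molecules at B3LYP-D3(BJ)/def2-SVP in the gas phase on the substituted carbon at carbon path, 12.4 kcal/mol, and that on the substituted carbon at oxygen path, 12.7 kcal/mol, are about the same.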